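`c1c(-c2c[c:1]([NH:5][C:2]([c:8]3[o:3]cc[cH:9]3)=[O:7])c(cc2)[OH:4])cccc1`

The part that moves is the bond C2-N5, between the carbonyl carbon and the amide nitrogen. Here is my molecule: `c1c(-c2c[c:1]([NH:5][C:2]([c:8]3[o:3]cc[cH:9]3)=[O:7])c(cc2)[OH:4])cccc1`. C2 holds O7 and the furan ring through C8, and N5 holds H5 and the aryl ring through C1. What happens here is a turn around the bond from carbon to nitrogen in an N-aryl amide. That aryl ring carries a hydroxyl group at O4 beside C1, and a phenyl group opposite O4. The source of the energies and coordinates is OrbMol v2, which is a neural network potential.

The forecaster saw the kind of step, the drawing and a short note on the start, and no number. It took C2-N5 for an amide link whose partial double bond had to break at the saddle, and it judged the start unusually well stabilised, with the hydroxyl at O4 donating to O7 and H5 leaning towards the furan oxygen O3. It reasoned that turning about the axis would swing the aryl group out of the carbonyl plane, lose the hydroxyl contact and probably much of the other contact too, adding to the intrinsic cost. Against that it set the nitrogen lone pair shared with the aryl ring and the furan ring donating into the carbonyl, both weakening amide resonance compared with a simple alkyl amide. It also allowed that N5 would pyramidalise at the saddle and accept a weak hydrogen bond from the reoriented hydroxyl, while the gas phase gave the polar planar amide no outside stabilisation. It summed an intrinsic anilide cost and a net penalty for the lost contacts into one figure for the barrier. It also expected the axis to stretch as N5 turned pyramidal and gave up its double-bond character.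

Now the calculation. OrbMol v2 imitates ωB97M-V in def2-TZVPD. I take the start first. In the starting form C1 stands on the side of O7, and in the final form H5 does. Gas-phase electronic energy is meant, counted from the first minimum. I find a saddle point 12.9 kcal/mol above the start. One starting conformer stands behind the barrier. I also read a return barrier of 11.9 kcal/mol. Counted from the start, the final form is 1.0 kcal/mol higher.

Then the geometry. At the top of the barrier C2-N5 stands at 1.44 Å; it is 1.37 Å in the starting form and 1.37 Å in the final form. The total of the bond angles around N5 reads about 340° at the top of the barrier, against 357° in the starting form and 360° in the final form. I walk the torsions. The dihedral angle O7-C2-N5-H5 is about 170° in the starting form, 69° at the top of the barrier and about 10° in the final form. At the top of the barrier the torsion O7-C2-N5-C1 comes to -62°; it is about 10° in the starting form and about -160° in the final form. At the top of the barrier both groups on N5 lean toward O7, one on each face of the carbonyl plane. The group joined through N5-C1 turns as well.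

Next, the contacts. The contact H5···O4 comes to 2.2 Å at the top of the barrier, against 3.1 Å in the starting form and 2.4 Å in the final form. H5···O3 passes from 2.3 Å in the starting form to 3.4 Å at the top of the barrier and to 3.8 Å in the final form. I follow the other bond out of C2. C2-C8 moves from 1.48 Å in the starting form to 1.46 Å at the top of the barrier and to 1.48 Å in the final form. The twist about C2-C8 (zero when flat) is about 0° in the starting form, about 0° at the top of the barrier and about 30° in the final form. Only one of the two ways over the top was computed.

Now I check the forecast. On the barrier the forecaster named 19.5 kcal/mol, which is 6.6 kcal/mol too high. The guess for the axis at the saddle point, 1.43 Å, was 0.01 Å too short.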